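`CO[C:3]1=[CH:6][CH:1]=[CH:8][CH2:10][S:9](=O)(=O)[CH2:7]1>>CO[C:3](/[CH:6]=[CH:1]\[CH:8]=[CH2:10])=[CH2:7].O=[S:9]=O`

`N#Cc1ccc([C:3]2=[CH:6][CH:1]=[CH:8][CH2:10][S:9](=O)(=O)[CH2:7]2)cc1>>N#Cc1ccc([C:3](/[CH:6]=[CH:1]\[CH:8]=[CH2:10])=[CH2:7])cc1.O=[S:9]=O`

The two reactions drawn here belong to one class: read from left to right, each is a cheletropic loss of sulfur dioxide from a 2,7-dihydrothiepine 1,1-dioxide to a hexa-1,3,5-triene whose middle double bond is cis along the chain.

What stays the same in both reactions is the ring that reacts and what happens to its atoms. In the methoxy member and in the 4-cyanophenyl member alike, the reactant is a seven-membered ring of six carbons and one sulfur, and the sulfur carries two oxygens. Going round the ring, S9 is joined to the methylene carbon C7, then come C3, C6, C1 and C8, and the methylene carbon C10 closes the ring back to S9. C6-C3 and C8-C1 are drawn double in the reactant. In both members C10-S9 and C7-S9 break, which frees S9 with its two oxygens, and no bond forms between atoms that were apart. Along the carbon chain, C3-C7, C1-C6 and C10-C8 each rise to a double bond, while C6-C3 and C8-C1 each drop to a single bond. The one group that is changed stands on C3: in the methoxy member a methoxy group bound through its oxygen, and in the 4-cyanophenyl member a benzene ring bound through one ring carbon, with a cyano group on the ring carbon opposite. The group is on neither carbon that loses its bond to sulfur. C3 is bonded directly to C7 and stands four bonds from C10 by way of C6, C1 and C8. The products are sulfur dioxide, the same in both, and a triene chain running C7, C3, C6, C1, C8, C10, with the changed group still on C3.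

Either member's barrier starts from the reactant at its lowest located minimum; all barriers here are electronic energies from one level, B3LYP-D3(BJ)/def2-SVP; gaps of 1.0 kcal/mol or less are left uncalled; each structure is the one optimised in the gas phase, with the solvent model added by a single-point calculation.

The barriers in the gas phase are 17.4 kcal/mol for the methoxy member and 21.3 kcal/mol for the 4-cyanophenyl member: the methoxy member has the lower barrier, by 3.9 kcal/mol.

For the methoxy member the barrier in a conductor-like polarizable continuum model of acetonitrile is 17.7 kcal/mol, for the 4-cyanophenyl member it is 22.1 kcal/mol; the gap is 4.4 kcal/mol, and the lower barrier is the methoxy member's.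

With the change of medium the methoxy member's barrier moves by +0.3 kcal/mol and the 4-cyanophenyl member's by +0.8 kcal/mol; taken as the 4-cyanophenyl member's barrier less the methoxy member's, the gap is +3.9 kcal/mol in the gas phase and +4.4 kcal/mol in the conductor-like model of acetonitrile, a move of 0.5 kcal/mol.

Among 128 counted pairs that 92 reactions of the class form, barriers move by 1.2 kcal/mol in the median, gaps by 0.3 kcal/mol, each taken without its sign; in eight of ten pairs the gap moves by 0.6 kcal/mol at most; where the gap is called in the gas phase, in 67 pairs, the order holds in the conductor-like model of acetonitrile in 61, turns in none and is too close to call in 6; this pair is among those counted.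

If a further pair of this class is in question, carry the gap over from the gas phase to the conductor-like model of acetonitrile unchanged and allow 0.6 kcal/mol, which covers eight cases of ten; a barrier by itself moves by 1.2 kcal/mol in the median, at least twice as far as a gap (0.3 kcal/mol); none of these numbers says how accurate the continuum model is.

With 0.5 kcal/mol, the move of this pair's gap lies within the allowance of 0.6 kcal/mol; the pair's order holds: the methoxy member has the lower barrier in the gas phase and in the conductor-like model of acetonitrile.

How often such an estimate holds was counted on some computed cases of the class; for further cases it may hold less often.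

B3LYP-D3(BJ)/def2-SVP puts the gas-phase barriers too low: on the same geometries ωB97M-V/def2-TZVP gives 34.6 kcal/mol for the methoxy member and 38.1 kcal/mol for the 4-cyanophenyl member.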